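The bonds that have to be made and broken are named by the labels of the reaction as drawn, `F[C:1](=[CH2:4])[CH:9]=[O:3].C1CO[CH:7]=[CH:6]C1>>F[C:1]1=[CH:9][O:3][C@@H:7]2OCCC[C@@H:6]2[CH2:4]1`. The step drawn here, read from left to right, is a hetero-Diels-Alder reaction of a heterodiene with an alkene. The two reactants are `[CH2:4]=[C:1](F)[CH:9]=[O:3]`, an unsaturated aldehyde, and `[CH:6]1=[CH:7]OCCC1`, a six-membered cyclic enol ether. In the aldehyde, the four atoms C4, C1, C9 and O3 make up the heterodiene: a double bond joins C4 and C1, a single bond joins C1 and C9, and a double bond joins C9 and O3. The alkene is the double bond between C6 and C7 of the ring.

Two bonds form, C4-C6 and O3-C7. C4-C6 is a new bond between two carbons; O3-C7 is a new bond between the aldehyde oxygen and the ring carbon that carries the ring oxygen. None breaks outright, and four bonds change their order. C4-C1 drops to a single bond, C9-O3 drops to a single bond, C6-C7 drops to a single bond, and C1-C9 rises to a double bond.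

The groups at the reacting atoms can be read from the drawing. The fluorine stands on C1, the inner carbon of the heterodiene next to C4 and C9. C4 bears two hydrogens and is a methylene end, and C9 bears one hydrogen. On the alkene, C7 bears the ring oxygen and one hydrogen, while C6 bears one hydrogen and a ring methylene group. The ring of the enol ether holds three methylene groups in all.

The product, `F[C:1]1=[CH:9][O:3][C@@H:7]2OCCC[C@@H:6]2[CH2:4]1`, holds two six-membered rings that share the atoms C6 and C7. The new ring runs through C1, C9, O3, C7, C6 and C4, with its double bond between C1 and C9 and the fluorine still on C1. C7 now carries two oxygens, O3 and the ring oxygen, and C6 and C7 are stereocentres as drawn.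

The transition state has the exo shape, and at the saddle point the reacting atoms form a ring of six atoms. A path was followed from this saddle point down to both ends. How far have C4-C6 and O3-C7 come at that point?

At B3LYP-D3(BJ)/def2-SVP in the gas phase: electronic energies, counted from the complex of the two partners; a bond's progress is the share made of its change in Wiberg bond order between the path's two ends. 25.9 kcal/mol is the barrier, -24.4 kcal/mol the reaction energy. The saddle point has C4-C6 at 1.97 Å (bond order 0.53) and O3-C7 at 2.31 Å (bond order 0.21). There the two forming bonds have come 38% of their way on the mean; in its class, 165 steps computed alike, the median is 35% and eight of ten lie between 28% and 42%: this step lies inside that span. Cut in two at their median reaction energy, -29.0 kcal/mol, these steps part so: the more downhill half has its saddle points at a median of 30%, the other half at 39%: in this class the bonds have come less far at the saddle points of the more downhill steps; this step is of the less downhill half. Its class beside two others computed alike, in the order of their median reaction energies; each gives that median and the median of how far the bonds have come at the saddle points: an allylboration of an aldehyde, 67 steps: -36.4 kcal/mol, 38%; this step's class, 165 steps: -29.0 kcal/mol, 35%; a [1,5]-sigmatropic hydrogen shift, 508 steps: -3.4 kcal/mol, 49%. Over the steps of this step's class the bond in C4-C6's place is the further along at the saddle point in 63 of every 100, the one in O3-C7's place in 0; in 37 the two are level or no call can be made; in this step C4-C6 is the further along.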